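`C/[CH:5]=[N+:6](/C)[O-:9].FC(F)[C:7]#[CH:8]>>C[C@@H:5]1[N:6](C)[O:9][C:7](C(F)F)=[CH:8]1`

`C=C/[CH:5]=[N+:6](/C)[O-:9].FC(F)[C:7]#[CH:8]>>C=C[C@@H:5]1[N:6](C)[O:9][C:7](C(F)F)=[CH:8]1`

The two reactions shown share their class: either one, taken from left to right as drawn, is a 1,3-dipolar cycloaddition of a nitrone to an alkyne.

In both the methyl member and the vinyl member, the left-hand side holds the same alkyne, with the triple bond C8-C7, a difluoromethyl group on C7 and a hydrogen on C8. Beside it stands a nitrone with the double bond C5-N6, a methyl group on N6, a positive formal charge on N6 and a negative formal charge on O9, which is bonded to N6. The right-hand side of each reaction is a single molecule, a five-membered ring of the atoms C5, N6, O9, C7 and C8. Two new bonds close this ring: C5-C8 forms and O9-C7 forms. C5-N6 drops to a single bond, and C8-C7 drops to a double bond. The formal charges on N6 and O9 are gone on the right-hand side, and C5 is a stereocentre there. The one group that is changed stands on C5: a methyl group in the methyl member, a vinyl group in the vinyl member. On the left-hand side it is bonded to the nitrone carbon C5, on the right-hand side to the ring carbon C5, an atom whose bonds change.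

Structures are not part of the comparison: reactants and products are the gas-phase ones in both media; which member has the lower, that is the more negative, reaction energy is said only for differences above 1.0 kcal/mol; a reaction energy is, for both members, the difference between the separate, relaxed molecules of the two sides, left-hand side subtracted from right-hand side; neither the kind of energy nor the level changes: each number is an electronic reaction energy at B3LYP-D3(BJ)/def2-SVP.

In the gas phase the reaction energy of the methyl member is -52.1 kcal/mol and that of the vinyl member -46.0 kcal/mol; the difference comes to 6.1 kcal/mol, and the lower value belongs to the methyl member.

The reaction energies in a conductor-like polarizable continuum model of acetonitrile are -46.4 kcal/mol (the methyl member) and -40.2 kcal/mol (the vinyl member): a difference of 6.2 kcal/mol, and the methyl member lies lower.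

The difference, the vinyl member's reaction energy less the methyl member's, is itself a reaction energy: that of a formal exchange, the vinyl member's reaction run forwards and the methyl member's run backwards.

The step from the gas phase to the conductor-like model of acetonitrile changes the reaction energy of the methyl member by +5.7 kcal/mol and that of the vinyl member by +5.8 kcal/mol; the difference reads +6.1 kcal/mol in the gas phase and +6.2 kcal/mol in the conductor-like model of acetonitrile and so changes by 0.1 kcal/mol.

From 307 reactions of this class 301 pairs were formed and counted: by size, reaction energies shift by 5.4 kcal/mol in the median and differences change by 0.4 kcal/mol; eight in ten differences change by no more than 1.0 kcal/mol; ranking is possible in the gas phase for 193 pairs: in the conductor-like model of acetonitrile the ranking comes out the same in 174, opposite in none, too close to call in 19; this pair was itself counted.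

In the case of one more pair from this class, the difference in the gas phase serves as the estimate in the conductor-like model of acetonitrile, to within 1.0 kcal/mol eight times out of ten; the lower member stays the lower in 174 of 193 pairs that can be ranked; single reaction energies are shifted at least twice as much, 5.4 kcal/mol against 0.4 kcal/mol in the median; what is measured is the change of medium, not the error of the continuum model.

In this pair the difference changes by 0.1 kcal/mol, within the rule's 1.0 kcal/mol; the methyl member stays the lower member, in the gas phase and in the conductor-like model of acetonitrile.

How often such an estimate holds was counted on some computed cases of the class; for further cases it may hold less often.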